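`O=[C:5]=[CH:8]Br.C1COC([CH:4]=[O:1])O1>>O=[C:5]1[C@H:8](Br)[C@H:4](C2OCCO2)[O:1]1`

`C[CH:8]=[C:5]=O.C1COC([CH:4]=[O:1])O1>>C[C@@H:8]1[C:5](=O)[O:1][C@@H:4]1C1OCCO1`

The two reactions drawn here belong to one class: read from left to right, each is a [2+2] cycloaddition of a ketene with a carbonyl compound to a beta-lactone.

The single change between the two structures is the group on C8: the bromo member carries a bromine atom there, the methyl member a methyl group. In each member C8 is the terminal carbon of a ketene, bonded to a hydrogen atom and doubly bonded to C5, and C5 is doubly bonded to the ketene oxygen. The partner is the same molecule in both: an aldehyde with C4 doubly bonded to O1, whose carbon bears a hydrogen atom and a five-membered dioxolane ring, attached through the ring carbon that lies between the two ring oxygens. Two bonds form in each reaction: C8-C4 joins the terminal ketene carbon to the aldehyde carbon, and C5-O1 joins the central ketene carbon to the aldehyde oxygen. C8-C5 drops to a single bond, and C4-O1 drops to a single bond. The varied group stands on an atom that gains a bond, C8, next to C5, the other ketene carbon that gains one. Each product contains a four-membered ring of three carbon atoms and one oxygen atom. In it, O1 links C5, which keeps its carbonyl oxygen, to C4, which carries the dioxolane ring, and C8 retains the varied group and a hydrogen atom.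

A gap is called only where it is larger than 1.0 kcal/mol; for either member a barrier is the height above the separated molecules; the barriers are told in electronic energy, in the gas phase; the geometries come from B3LYP-D3(BJ)/def2-SVP for both levels.

At B3LYP-D3(BJ)/def2-SVP one finds a barrier of 11.6 kcal/mol for the bromo member and of 17.9 kcal/mol for the methyl member: the two lie 6.3 kcal/mol apart, and the bromo member has the lower barrier.

For the bromo member the barrier at B3LYP-D3(BJ)/def2-TZVP is 15.3 kcal/mol, for the methyl member it is 21.1 kcal/mol; between the two lies a gap of 5.8 kcal/mol, the bromo member being the lower.

The bromo member's barrier moves by +3.7 kcal/mol from B3LYP-D3(BJ)/def2-SVP to B3LYP-D3(BJ)/def2-TZVP, the methyl member's by +3.2 kcal/mol: the gap (the methyl member's barrier less the bromo member's) goes from +6.3 kcal/mol to +5.8 kcal/mol and so moves by 0.5 kcal/mol.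

With 461 pairs of 357 reactions of this class counted, 2.8 kcal/mol is the median size of a barrier's move and 0.4 kcal/mol that of a gap's; eight of ten gaps move by 0.8 kcal/mol or less; counted over the 338 pairs whose gap is called at B3LYP-D3(BJ)/def2-SVP: the same order at B3LYP-D3(BJ)/def2-TZVP in 323, the other order in none, too close to call in 15; this pair is one of those counted.

For a further pair of this class, the gap at B3LYP-D3(BJ)/def2-SVP stands for the gap at B3LYP-D3(BJ)/def2-TZVP, give or take 0.8 kcal/mol in eight cases of ten; a barrier by itself moves by 2.8 kcal/mol in the median, at least twice as far as a gap (0.4 kcal/mol); none of these numbers says how accurate either level is.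

With 0.5 kcal/mol, the move of this pair's gap lies within the 0.8 kcal/mol that eight of ten keep; and the order stands: the lower barrier is the bromo member's at B3LYP-D3(BJ)/def2-SVP and at B3LYP-D3(BJ)/def2-TZVP.

How often such an estimate holds was counted on some computed cases of the class; for further cases it may hold less often.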